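The methyl member: `CC(C)(C)[C:1]#[N+:8][N-:4]C.C[CH:7]=[CH2:3]>>CC(C)(C)[C:1]1=[N:8][N:4](C)[CH2:3][C@H:7]1C`. The formyl member: `CC(C)(C)[C:1]#[N+:8][N-:4]C.O=C[CH:7]=[CH2:3]>>CC(C)(C)[C:1]1=[N:8][N:4](C)[CH2:3][C@@H:7]1C=O`. One class holds both reactions shown: taken from left to right as drawn, either one is a 1,3-dipolar cycloaddition of a nitrile imine to an alkene.

Both members have the same nitrile imine on the left-hand side: a chain C1-N8-N4, with a tert-butyl group on C1, a triple bond C1-N8, a positive formal charge on N8, a negative formal charge on N4 and a methyl group on N4. Its partner in each member is an alkene with the double bond C7-C3, where C3 is a methylene end and C7 carries one hydrogen and the varied group. The right-hand side of each member is one molecule, a five-membered ring of C1, N8, N4, C3 and C7, with no formal charges. Its new bonds are C1-C7 and N4-C3. C7-C3 drops to a single bond, and C1-N8 drops to a double bond. No pair of atoms bonded on the left-hand side comes apart. The one changed group is the substituent on C7: a methyl group in the methyl member, a formyl group in the formyl member. On the left-hand side it sits on C7, an atom of the alkene double bond; on the right-hand side it sits on the same atom, a ring carbon joined to C1 and C3. Its own atoms take part in none of the bond changes.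

Two reaction energies within 1.0 kcal/mol of each other are too close to call; otherwise the more negative one is named as the lower; only the level changes; the reaction energies stay electronic and in the gas phase; reactants and products keep the structures optimised at B3LYP-D3(BJ)/def2-SVP, at whichever level their energy is computed; one definition serves both members: right-hand side less left-hand side, taken between the separate, relaxed molecules of the two sides. At B3LYP/def2-SVP the reaction energy of the methyl member is -55.1 kcal/mol and that of the formyl member -53.6 kcal/mol; the methyl member's reaction energy is the lower of the two, by 1.5 kcal/mol. The methyl member's reaction energy at B3LYP-D3(BJ)/def2-SVP amounts to -63.8 kcal/mol, the formyl member's to -62.5 kcal/mol, so that the methyl member lies 1.3 kcal/mol lower. On paper, the formyl member's reaction forwards and the methyl member's backwards add up to an exchange, whose energy is the formyl member's reaction energy less the methyl member's. The step from B3LYP/def2-SVP to B3LYP-D3(BJ)/def2-SVP changes the reaction energy of the methyl member by -8.7 kcal/mol and that of the formyl member by -8.9 kcal/mol; the difference between the two changes by 0.2 kcal/mol, from +1.5 kcal/mol to +1.3 kcal/mol. In this class, where 178 pairs of 213 reactions are counted, the median shift of a reaction energy is 7.6 kcal/mol in size, the median change of a difference 0.6 kcal/mol; eight in ten differences change by 1.2 kcal/mol or less; ranking is possible at B3LYP/def2-SVP for 124 pairs: at B3LYP-D3(BJ)/def2-SVP the ranking comes out the same in 110, opposite in 2, too close to call in 12; the pairs counted for the class include this pair. On a further pair from this class, the difference at B3LYP/def2-SVP serves as the estimate at B3LYP-D3(BJ)/def2-SVP, to within 1.2 kcal/mol eight times out of ten; in 110 of the 124 ranked pairs the lower member stays the same; for a single reaction energy the median shift is 7.6 kcal/mol: at least twice a difference's 0.6 kcal/mol; the accuracy of either level is not what these counts test. The rule, applied to this pair, misses by 0.2 kcal/mol, within the 1.2 kcal/mol allowed; the methyl member stays the lower member, at B3LYP/def2-SVP and at B3LYP-D3(BJ)/def2-SVP.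

How often such an estimate holds was counted on some computed cases of the class; for further cases it may hold less often.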